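`[CH3:8][OH:4].C[C:2](C)=[N:1]c1c(F)c(F)c(F)c(F)c1F>>[CH2:8]=[O:4].C[CH:2](C)[NH:1]c1c(F)c(F)c(F)c(F)c1F`

`[CH3:8][OH:4].C[C:2](C)=[N:1]c1ccc(C#N)cc1>>[CH2:8]=[O:4].C[CH:2](C)[NH:1]c1ccc(C#N)cc1`

The two reactions shown share their class: either one, taken from left to right as drawn, is an uncatalysed transfer of two hydrogens from an alcohol to an imine.

Same in both reactions: the left-hand side holds methanol, with H8 on C8 and H4 on O4, and the right-hand side holds formaldehyde, built from C8 and O4. The other molecule on the left-hand side is an imine, where C2 carries two methyl groups and is double-bonded to N1. On the right-hand side that molecule is a secondary amine, with the former H8 on C2 and the former H4 on N1.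

Bonds, for both members at once: the right-hand side has H8-C2 and H4-N1, and the left-hand side has neither. H8-C8 and O4-H4 are gone from the right-hand side. C8-O4 rises to a double bond in formaldehyde. C2-N1 drops to a single bond in the amine.

The one changed group is the aryl group on N1. In the pentafluorophenyl member it is a six-membered ring joined to N1 through one ring carbon, with fluorine on each of the other five ring carbons. In the 4-cyanophenyl member it is again a six-membered ring joined to N1 through one ring carbon, now with a cyano group on the ring carbon opposite that one. On both sides of both reactions this group sits directly on N1, one of the atoms whose bonds change.

A reaction energy is, for both members, the difference between the separate, relaxed molecules of the two sides, left-hand side subtracted from right-hand side; lower means more negative or less positive, and a lower member is named only where the two differ by more than 1.0 kcal/mol; the four reaction energies are electronic energies, computed for the gas phase; the structures of reactants and products were optimised once, at B3LYP-D3(BJ)/def2-SVP, and both levels use them.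

At B3LYP/def2-SVP the reaction energy of the pentafluorophenyl member is -1.5 kcal/mol and that of the 4-cyanophenyl member -3.1 kcal/mol: the 4-cyanophenyl member is lower in reaction energy by 1.6 kcal/mol.

The pentafluorophenyl member's reaction energy at B3LYP-D3(BJ)/def2-SVP amounts to -2.3 kcal/mol, the 4-cyanophenyl member's to -3.9 kcal/mol; the difference comes to 1.6 kcal/mol, and the lower value belongs to the 4-cyanophenyl member.

Run the 4-cyanophenyl member's reaction forwards and the pentafluorophenyl member's backwards, on paper: the energy of that exchange is the 4-cyanophenyl member's reaction energy less the pentafluorophenyl member's.

As the level changes, the pentafluorophenyl member's reaction energy shifts by -0.8 kcal/mol, the 4-cyanophenyl member's by -0.8 kcal/mol; the difference is -1.6 kcal/mol both times: unchanged to the tenth.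

In this class, where 169 pairs of 157 reactions are counted, one reaction energy shifts by 0.5 kcal/mol and a pair's difference by 0.2 kcal/mol (median sizes); in eight pairs out of ten the difference changes by 0.6 kcal/mol at most; ranking is possible at B3LYP/def2-SVP for 117 pairs: at B3LYP-D3(BJ)/def2-SVP the ranking comes out the same in 109, opposite in none, too close to call in 8; the pairs counted for the class include this pair.

For one more pair from the class, the difference at B3LYP/def2-SVP serves as the estimate at B3LYP-D3(BJ)/def2-SVP, to within 0.6 kcal/mol eight times out of ten; the lower member stays the lower in 109 of 117 pairs that can be ranked; a difference changes by 0.2 kcal/mol in the median, a reaction energy on its own shifts by 0.5 kcal/mol: at least twice as much; the counts compare one setting with the other and give no verdict on either level.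

The rule holds exactly here: the difference is the same to the tenth at both settings; the ranking is the same both times: the 4-cyanophenyl member lies lower at B3LYP/def2-SVP and at B3LYP-D3(BJ)/def2-SVP.

How often such an estimate holds was counted on some computed cases of the class; for further cases it may hold less often.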